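`C[c:1]1[n:5][n:8][n:4](-c2ccoc2)[n:6]1`

Which bonds have to be broken and made among C1, N4, N5, N6 and N8 in `C[c:1]1[n:5][n:8][n:4](-c2ccoc2)[n:6]1>>C[C:1]#[N+:6][N-:4]c1ccoc1.[N:5]#[N:8]`, and how high is the barrier of this step? As drawn, from left to right, this step is a loss of dinitrogen from a 2,5-disubstituted tetrazole to a nitrile imine. Two bonds break, C1-N5 and N4-N8, and each of them is a bond of the ring. No new bond joins two atoms that were apart in the reactant: the other two bonds that change, C1-N6 and N8-N5, change in order between atoms already joined. The reactant is a single neutral molecule built on a five-membered tetrazole ring of one carbon and four nitrogens. Around the ring the sequence runs C1, N5, N8, N4, N6 and back to C1. C1 is the ring carbon and carries a methyl group. N4 carries a furan ring, joined through a furan carbon two bonds away from the furan oxygen. N5, N8 and N6 carry no substituent. N4 is flanked by N8 and N6, and C1 by N5 and N6, so N6 stands between the two substituted atoms. Cutting C1-N5 and N4-N8 takes the adjacent pair N5 and N8 out of the ring as one unit and opens what is left into a chain, with the methyl group and the furan ring at its two ends. Two molecules result. One is dinitrogen, with N5 and N8 joined by a triple bond. The other is the open-chain nitrile imine, neutral overall, in which C1 is triple-bonded to N6, N6 bears a formal positive charge and N4 a formal negative charge. Electronic energies in the gas phase, barriers from the minimum at the reactant end of the path; both levels on geometries from B3LYP-D3(BJ)/def2-SVP. 39.6 kcal/mol at B3LYP-D3(BJ)/def2-SVP, 36.3 kcal/mol at B3LYP-D3(BJ)/def2-TZVP: this step's barrier moves by -3.3 kcal/mol between the two. That move has a median of -3.4 kcal/mol in its class (40 steps computed alike) and runs from -3.6 kcal/mol to -3.3 kcal/mol in eight of ten: this step lies at the upper edge of that span. A next step of this class computed alike: its barrier at B3LYP-D3(BJ)/def2-SVP plus the class's median, give or take 0.2 kcal/mol, is what to expect at B3LYP-D3(BJ)/def2-TZVP: it held in eight of ten or more of these steps. For this step the sum is 36.2 kcal/mol and the barrier at B3LYP-D3(BJ)/def2-TZVP 36.3 kcal/mol: 0.1 kcal/mol apart, within the allowance.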